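How high is the barrier of this step, when one saddle point can be quoted as several different numbers?

Start with the drawing: `FC(F)(F)[C@H:3]([CH:8]=[CH2:9])[O:5][C:6](C(Cl)(Cl)Cl)=[NH:7]>>FC(F)(F)/[CH:3]=[CH:8]/[CH2:9][NH:7][C:6](C(Cl)(Cl)Cl)=[O:5]`. C3 carries the trifluoromethyl group, the oxygen O5 and the alkene carbon C8, which is doubly bonded to C9. C6 carries the trichloromethyl group, O5 and the nitrogen N7.

As drawn, from left to right, this step is a [3,3]-sigmatropic rearrangement of an allylic imidate to an amide (the Overman type).

Reading the two sides, N7-C9 forms and O5-C3 breaks. C6-O5 and C3-C8 each rise to a double bond, while N7-C6 and C8-C9 each drop to a single bond. At the transition state the reacting atoms form a ring of six atoms in a chair.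

Now take the forecaster's view from these structures. The forecaster reasoned that the shift would put some positive character on C3. The forecaster argued that the trifluoromethyl group there should disfavour that character and raise the barrier. It reasoned that the trichloromethyl group on C6 would stabilize charge on nitrogen and keep the barrier in the range of thermal shifts of this family. The forecaster reasoned that trading a carbon-nitrogen double bond and a carbon-oxygen single bond for a carbon-oxygen double bond and a carbon-nitrogen single bond would be a gain. It expected a mild cost from the trifluoromethyl group standing on the new double bond. The forecaster concluded that the step would be clearly downhill.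

Before any number, we need a convention: unless something else is named, an energy here is an electronic energy at ωB97M-V/def2-TZVP on geometries from B3LYP-D3(BJ)/def2-SVP in the gas phase, and a barrier is counted from the reactant at its lowest located minimum.

The calculation arrives at a barrier in electronic energy above the reactant at its lowest located minimum at ωB97M-V/def2-TZVP//B3LYP-D3(BJ)/def2-SVP in the gas phase that comes to 37.5 kcal/mol. The blind forecast of 31.0 kcal/mol for the barrier in electronic energy above the reactant at its lowest located minimum at ωB97M-V/def2-TZVP//B3LYP-D3(BJ)/def2-SVP in the gas phase lies 6.5 kcal/mol under the calculated value.

Let us now walk through the kinds of energy. Next comes a barrier in electronic energy with zero-point energy above the reactant at its lowest located minimum at ωB97M-V/def2-TZVP//B3LYP-D3(BJ)/def2-SVP in the gas phase that comes to 36.5 kcal/mol. Beside it stands a barrier in enthalpy above the reactant at its lowest located minimum at ωB97M-V/def2-TZVP//B3LYP-D3(BJ)/def2-SVP in the gas phase that comes to 36.0 kcal/mol.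

The free energy of activation is the difference in Gibbs free energy between the transition state and the reactant, the quantity that enters the rate of a step. Its plainest version is a barrier in free energy (harmonic, 1 atm) above the reactant at its lowest located minimum at ωB97M-V/def2-TZVP//B3LYP-D3(BJ)/def2-SVP in the gas phase that comes to 38.5 kcal/mol.

The low modes can be handled by a different recipe. That version is a barrier in free energy (low modes after Grimme, 1 atm) above the reactant at its lowest located minimum at ωB97M-V/def2-TZVP//B3LYP-D3(BJ)/def2-SVP in the gas phase that comes to 37.5 kcal/mol.

The standard state can change as well. One line then carries a barrier in free energy (harmonic, 1 M) above the reactant at its lowest located minimum at ωB97M-V/def2-TZVP//B3LYP-D3(BJ)/def2-SVP in the gas phase that comes to 38.5 kcal/mol. Its counterpart is a barrier in free energy (low modes after Grimme, 1 M) above the reactant at its lowest located minimum at ωB97M-V/def2-TZVP//B3LYP-D3(BJ)/def2-SVP in the gas phase that comes to 37.5 kcal/mol.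

So far every count began at one zero, the reactant at its lowest located minimum. The path has a starting point of its own. That choice carries a barrier in electronic energy above the minimum at the reactant end of the path at ωB97M-V/def2-TZVP//B3LYP-D3(BJ)/def2-SVP in the gas phase that comes to 33.2 kcal/mol.

Finally, where does the step lead? The computed path ends with a reaction energy in electronic energy between the minima at the two ends of the path at ωB97M-V/def2-TZVP//B3LYP-D3(BJ)/def2-SVP in the gas phase that comes to -23.7 kcal/mol. A second figure for the same two ends is a reaction energy in electronic energy between the minima at the two ends of the path at B3LYP-D3(BJ)/def2-SVP in the gas phase that comes to -26.9 kcal/mol. The remaining pair of end points brings a reaction energy in electronic energy between the separate, relaxed molecules of the two sides at ωB97M-V/def2-TZVP//B3LYP-D3(BJ)/def2-SVP in the gas phase that comes to -19.4 kcal/mol. The blind forecast of -17.0 kcal/mol for the reaction energy in electronic energy between the separate, relaxed molecules of the two sides at ωB97M-V/def2-TZVP//B3LYP-D3(BJ)/def2-SVP in the gas phase lies 2.4 kcal/mol over the calculated value.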